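`Fc1c(F)c(F)c([C:6]2=[CH:3][C@H:9]([SiH3:7])[CH:4]=[CH:2]2)c(F)c1F`

A: The silyl group sits on C9, which carries one hydrogen and is bonded to C3 and C4. The pentafluorophenyl group sits on C6. C6 is double-bonded to C3, and C4 is double-bonded to C2. The step as drawn is `Fc1c(F)c(F)c([C:6]2=[CH:3][C@H:9]([SiH3:7])[CH:4]=[CH:2]2)c(F)c1F>>Fc1c(F)c(F)c([C:6]2=[CH:2][C@@H:4]([SiH3:7])[CH:9]=[CH:3]2)c(F)c1F`.

B: What changes between the two sides?

A: Si7-C9 breaks and Si7-C4 forms. C9-C3 rises to a double bond, and so does C2-C6. C4-C2 drops to a single bond, as does C6-C3. The pentafluorophenyl group stays on C6.

A: The step drawn here, read from left to right, is a [1,5]-sigmatropic shift of a silyl group around a cyclopentadiene ring.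

B: How high is the saddle point, and how far does that figure hang on what we choose to quote?

A: Unless something else is named, an energy here is an electronic energy at ωB97M-V/def2-TZVP on geometries from B3LYP-D3(BJ)/def2-SVP in the gas phase, and a barrier is counted from the reactant at its lowest located minimum. The step then faces a barrier in electronic energy above the reactant at its lowest located minimum at ωB97M-V/def2-TZVP//B3LYP-D3(BJ)/def2-SVP in the gas phase that comes to 12.5 kcal/mol.

B: And the first correction to that?

A: That gives a barrier in electronic energy with zero-point energy above the reactant at its lowest located minimum at ωB97M-V/def2-TZVP//B3LYP-D3(BJ)/def2-SVP in the gas phase that comes to 12.3 kcal/mol.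

B: And enthalpy?

A: Here the step has a barrier in enthalpy above the reactant at its lowest located minimum at ωB97M-V/def2-TZVP//B3LYP-D3(BJ)/def2-SVP in the gas phase that comes to 11.9 kcal/mol.

B: Now free energy, with every low mode left harmonic.

A: The calculation shows a barrier in free energy (harmonic, 1 atm) above the reactant at its lowest located minimum at ωB97M-V/def2-TZVP//B3LYP-D3(BJ)/def2-SVP in the gas phase that comes to 12.9 kcal/mol.

B: And with the low modes treated after Grimme?

A: That treatment brings a barrier in free energy (low modes after Grimme, 1 atm) above the reactant at its lowest located minimum at ωB97M-V/def2-TZVP//B3LYP-D3(BJ)/def2-SVP in the gas phase that comes to 12.8 kcal/mol.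

B: What does the standard state do?

A: The standard state of a free energy for a dissolved species is the reference concentration at which that species is counted. On the molar footing, the step shows a barrier in free energy (harmonic, 1 M) above the reactant at its lowest located minimum at ωB97M-V/def2-TZVP//B3LYP-D3(BJ)/def2-SVP in the gas phase that comes to 12.9 kcal/mol. The Grimme treatment there yields a barrier in free energy (low modes after Grimme, 1 M) above the reactant at its lowest located minimum at ωB97M-V/def2-TZVP//B3LYP-D3(BJ)/def2-SVP in the gas phase that comes to 12.8 kcal/mol.

B: Hold the geometries and vary the level.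

A: On the geometries optimised at B3LYP-D3(BJ)/def2-SVP, the saddle point's and those of the minima on both sides, the barrier in electronic energy above the reactant at its lowest located minimum in the gas phase comes to 14.0 kcal/mol at B3LYP-D3(BJ)/def2-SVP, 14.5 kcal/mol at B3LYP/6-31G(d), 12.1 kcal/mol at M06-2X/6-311+G(d,p), 11.6 kcal/mol at PBE0-D3(BJ)/def2-SVP and 12.5 kcal/mol at ωB97M-V/def2-TZVP.

B: What are the shifts against the level of the geometries?

A: Going from B3LYP-D3(BJ)/def2-SVP to B3LYP/6-31G(d)//B3LYP-D3(BJ)/def2-SVP, in electronic energy in the gas phase, moves the barrier, counted from the reactant at its lowest located minimum, by 0.5 kcal/mol, which counts as about the same. Next, going from B3LYP-D3(BJ)/def2-SVP to M06-2X/6-311+G(d,p)//B3LYP-D3(BJ)/def2-SVP, in electronic energy in the gas phase, lowers the barrier, counted from the reactant at its lowest located minimum, by 1.9 kcal/mol. Finally, going from B3LYP-D3(BJ)/def2-SVP to PBE0-D3(BJ)/def2-SVP//B3LYP-D3(BJ)/def2-SVP, in electronic energy in the gas phase, lowers the barrier, counted from the reactant at its lowest located minimum, by 2.4 kcal/mol.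

B: What do the continuum solvent models do to the barrier?

A: Going from the gas phase to a conductor-like polarizable continuum model of acetonitrile at B3LYP-D3(BJ)/def2-SVP, in electronic energy, moves the barrier, counted from the reactant at its lowest located minimum, by 0.3 kcal/mol, which counts as about the same. Going from the gas phase to the SMD (solvation model based on density) continuum model of acetonitrile at B3LYP-D3(BJ)/def2-SVP, in electronic energy, moves the barrier, counted from the reactant at its lowest located minimum, by 0.3 kcal/mol, which counts as about the same.

B: And the other solvent?

A: Going from the gas phase to a conductor-like polarizable continuum model of toluene at B3LYP-D3(BJ)/def2-SVP, in electronic energy, moves the barrier, counted from the reactant at its lowest located minimum, by 0.2 kcal/mol, which counts as about the same. Going from the gas phase to the SMD (solvation model based on density) continuum model of toluene at B3LYP-D3(BJ)/def2-SVP, in electronic energy, moves the barrier, counted from the reactant at its lowest located minimum, by 0.0 kcal/mol, which counts as about the same.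

B: Where does the step lead?

A: The step shows a -0.1 kcal/mol reaction energy in electronic energy between the minima at the two ends of the path at B3LYP-D3(BJ)/def2-SVP in the gas phase. It ends on a 0.1 kcal/mol reaction energy in electronic energy between the minima at the two ends of the path at ωB97M-V/def2-TZVP//B3LYP-D3(BJ)/def2-SVP in the gas phase.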